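The groups at the reacting atoms can be read straight off the drawing: `CCC[c:2]1[n:5][s:7][c:6](=O)[o:3]1>>CCC[C:2]#[N+:5][S-:7].O=[C:6]=[O:3]`. As drawn, from left to right, this step is a loss of carbon dioxide from a 1,3,4-oxathiazol-2-one to a nitrile sulfide.

The reactant `CCC[c:2]1[n:5][s:7][c:6](=O)[o:3]1` is a neutral molecule built on a five-membered ring, and the ring runs C2, N5, S7, C6, O3 and closes back on C2. C2 carries the one substituent on the ring, an unbranched propyl chain joined through a methylene end. Its two ring neighbours are N5 and O3. N5 bears no group and is bonded to C2 and S7. S7 bears no group either, and its neighbours are N5 and C6. C6 carries a carbonyl oxygen outside the ring and is bonded within the ring to S7 and O3. O3 links C6 to C2. All the hydrogens of the molecule sit on the propyl chain, and none of the chain's own bonds changes.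

One molecule on the left gives two on the right. C2-O3 breaks, and S7-C6 breaks. These two cuts flank the bond between C6 and O3 and divide the ring into two pieces: one holds C2, N5 and S7 with the propyl chain, and the other holds C6, O3 and the carbonyl oxygen. In the smaller piece, C6-O3 rises to a double bond, and C6 now bears two double bonds to oxygen in `O=C=O`. The larger piece is the open chain `CCC[C:2]#[N+:5][S-:7]`: C2-N5 is a triple bond, C2 bears the propyl chain, N5 bears a formal positive charge and S7, at the end of the chain, bears a formal negative charge.

Both barriers count from the reactant at its lowest located minimum, at B3LYP-D3(BJ)/def2-SVP, with geometries and harmonic frequencies of that level, as an ideal gas at 298.15 K and 1 atm; in this class one molecule passes through the saddle point. The Gibbs free energy of activation is the electronic barrier plus the changes in zero-point energy and thermal enthalpy, plus the entropy term, which is minus the temperature times the change in entropy. 32.3 kcal/mol in electronic energy, 29.3 kcal/mol in free energy: a correction of -3.0 kcal/mol. By itself the entropy term is -1.4 kcal/mol: on one molecule's way to the saddle point, translation and nearly all rotation stay as they were. 197 reactions of the class are counted: their median correction is -3.4 kcal/mol, and four of five run from -4.0 kcal/mol to -2.9 kcal/mol; here it lies inside that range. Among these reactions a correction of -3.4 kcal/mol brought the electronic barrier to the one in free energy, within a margin of 0.6 kcal/mol, in at least four cases in five. For this reaction the median correction gives 28.9 kcal/mol, the computed barrier 29.3 kcal/mol: a gap of 0.4 kcal/mol, inside the margin.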